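What is the barrier of the step `O=[C:2]1[CH:3]=[C:5](Oc2ccccc2)[C@@H:9]1Cl>>O=[C:2]=[CH:3]/[C:5](Oc1ccccc1)=[CH:9]/Cl`, and where on its path does the transition state lie?

C9 carries a chlorine and a hydrogen and is the saturated carbon of the reactant. Its neighbours are C2, the carbonyl carbon, and C5, which carries a phenoxy group through the ether oxygen. C3 carries one hydrogen and stands between C2 and C5, joined to C5 by the double bond of the drawing. The reactant has a four-membered ring. On the right of the arrow, C2 is the centre of a ketene unit, doubly bonded to its oxygen and to C3. C3 is singly bonded to C5, and C5 is doubly bonded to C9. The phenoxy group stays on C5 and the chlorine stays on C9, and the phenyl ring has no bond among those that change.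

As drawn, from left to right, this step is an electrocyclic ring opening of a cyclobutenone to a vinylketene.

Reading the drawing gives the list of changes. C2-C9 breaks, and it is the one bond of the step that is lost. No new bond forms between two atoms that were apart. C2-C3 rises to a double bond, and C5-C9 rises to a double bond. C3-C5 drops to a single bond.

The forecaster reasoned that the carbonyl carbon would weaken the bond that breaks. It expected the chlorine on C9 and the phenoxy group on C5 to lower the barrier further. The forecaster inferred a figure for the barrier from these points. The forecaster pictured the breaking bond as partly stretched at the transition state, and it concluded that this point would lie central. The forecaster expected a path in one stage because the motion should be concerted with no intermediate.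

To read the path, two things are needed: the energy and the state of the bond that breaks. The level is B3LYP-D3(BJ)/def2-SVP in the gas phase and the energies are given in electronic energy, unless something else is named; a barrier is counted from the minimum at the reactant end of the path. The bond orders are of Wiberg's kind, in the IAO basis.

The bond to watch is C2-C9: 3% into the stretch of the path in which the bonds change, the electronic energy at B3LYP-D3(BJ)/def2-SVP in the gas phase stands at 5.9 kcal/mol above the minimum at the reactant end of the path; C2-C9 is 1.64 Å long (bond order 0.83).

How high is the top of the path? The climb comes out as a 20.9 kcal/mol barrier in electronic energy above the minimum at the reactant end of the path at B3LYP-D3(BJ)/def2-SVP in the gas phase. Beside it stands a 24.4 kcal/mol barrier in electronic energy above the minimum at the reactant end of the path at ωB97M-V/def2-TZVP//B3LYP-D3(BJ)/def2-SVP in the gas phase. The blind forecast of 27.0 kcal/mol for the barrier in electronic energy above the minimum at the reactant end of the path at B3LYP-D3(BJ)/def2-SVP in the gas phase lies 6.1 kcal/mol over the calculated value.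

Where does the transition state lie, and what does the breaking bond look like there? The transition state lies at 67% of the stretch of the path in which the bonds change. At that point of the path, 67% into the stretch of the path in which the bonds change, the electronic energy at B3LYP-D3(BJ)/def2-SVP in the gas phase stands at 20.9 kcal/mol above the minimum at the reactant end of the path; C2-C9 is 2.15 Å long (bond order 0.37). For C2-C9 as a whole, C2-C9 is half changed at 61% of the stretch of the path in which the bonds change. As for the position of the saddle point, the blind forecast that the transition state would be central does not hold: judged by how far the bond changes have come, the transition state is late.

And the shape of the path? The forecast that the path would run in one stage holds: the path has a single stage.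

The next place to look lies beyond the saddle point, and the bond to read there is still the same one. Beyond the transition state, the picture of C2-C9 is this: 75% into the stretch of the path in which the bonds change, the electronic energy at B3LYP-D3(BJ)/def2-SVP in the gas phase stands at 20.1 kcal/mol above the minimum at the reactant end of the path; C2-C9 is 2.24 Å long (bond order 0.27).

At 75% of that stretch the path is not yet at its end: the energy there lies 16.9 kcal/mol above the minimum at the product end of the path. The step as a whole carries a 3.2 kcal/mol reaction energy in electronic energy between the minima at the two ends of the path at B3LYP-D3(BJ)/def2-SVP in the gas phase.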